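In `Fc1cccc(/[CH:3]=[CH:4]/[CH2:5][O:2][C:9]#[N:1])c1>>Fc1cccc([C@@H:3]([N:1]=[C:9]=[O:2])[CH:4]=[CH2:5])c1`, N1-C3 forms and O2-C5 breaks. The step drawn here, read from left to right, is a [3,3]-sigmatropic rearrangement of an allylic cyanate or thiocyanate to an isocyanate or isothiocyanate. The reactant is an allylic cyanate. Its chain of three carbons starts at C3, which bears one hydrogen and a phenyl ring with fluorine meta to the chain. C3 is double-bonded to C4, with the ring and C5 trans across that bond, and C4 is joined to C5, a methylene carbon. C5 carries O2, O2 is bonded to C9, and C9 is triply bonded to N1, the end of the cyano group. In the product C3 bears hydrogen, the fluorophenyl ring, N1 and C4: four different groups, drawn as one configuration. C5-C4 rises to a double bond, and C4 and C5 are a vinyl group in the product. C4-C3 drops to a single bond. C9-O2 rises to a double bond, and N1-C9, triple in the reactant, is double in the product. The product is an isocyanate, with C9 between N1 and O2. At the saddle point N1, C9, O2, C5, C4 and C3 form a ring of six atoms. All barriers rest on electronic energies from B3LYP-D3(BJ)/def2-SVP; as its zero a barrier has the reactant at its lowest located minimum; a solvent model enters by single points alone, on the geometries optimised in the gas phase. This step's barrier stands at 11.6 kcal/mol in a conductor-like polarizable continuum model of acetonitrile and at 11.3 kcal/mol in the SMD (solvation model based on density) continuum model of acetonitrile; the shift with the change of model is -0.3 kcal/mol. With 384 steps of this class counted, the barrier shifts by a median of -0.7 kcal/mol, in eight of ten steps by -1.3 kcal/mol to -0.3 kcal/mol; this step is one of the counted; it lies at the upper edge of that span. As for a further step of this class, the barrier in the SMD model of acetonitrile is estimated as the one in the conductor-like model of acetonitrile less 0.7 kcal/mol, plus or minus 0.6 kcal/mol (so far does the span reach from its median); what the margin covers is the shift's spread among the counted steps, not a model's error; the margin of this class is larger than half of its median shift (0.6 kcal/mol against 0.7 kcal/mol): in eight of ten counted steps the barrier shifts the same way, by -1.3 kcal/mol at one end and -0.3 kcal/mol at the other. With this step's own numbers the rule reads 11.6 kcal/mol less 0.7 kcal/mol, or 10.9 kcal/mol; in the SMD model of acetonitrile the calculation finds 11.3 kcal/mol, so that 0.4 kcal/mol lies between the two, inside the margin; without the 0.7 kcal/mol of the rule the gap is 0.3 kcal/mol, the smaller of the two: here the 0.7 kcal/mol takes the estimate further off.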